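`C/[CH:5]=[CH:2]/[CH:8]=[CH2:7].C[C:6]#[C:1]C#N>>C[C@@H:5]1[CH:2]=[CH:8][CH2:7][C:6](C)=[C:1]1C#N`

`CC(=O)O/[CH:5]=[CH:2]/[CH:8]=[CH2:7].C[C:6]#[C:1]C#N>>CC(=O)O[C@H:5]1[CH:2]=[CH:8][CH2:7][C:6](C)=[C:1]1C#N`

Each of the two reactions drawn here, read from left to right, is a Diels-Alder reaction with an alkyne as the dienophile.

Both reactions share one alkyne, whose C6 carries a methyl group and whose C1 carries a cyano group, and one four-carbon diene chain, in which C7 is a methylene end and C5 the substituted end. In that chain, C7-C8 and C2-C5 are drawn as double bonds, joined by the single bond C8-C2. In both reactions, two bonds form, C7-C6 and C5-C1, and no bond breaks outright. C7-C8 and C2-C5 drop to single bonds, C8-C2 rises to a double bond, and the triple bond C6-C1 drops to a double bond. The one group that is changed stands on C5, an atom that gains a bond: the methyl member has a methyl group there, and the acetoxy member has an acetoxy group, bound to C5 through its ester oxygen. Each product is a six-membered ring of C5, C2, C8, C7, C6 and C1, with double bonds at C8-C2 and C6-C1. In it, C5 is a saturated carbon bearing the varied group and one hydrogen, next to the cyano-bearing C1, and C7 is a methylene group between C8 and C6.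

The two barriers have the same kind of zero: the separated molecules; no lower barrier is named where the two lie within 1.0 kcal/mol; every barrier below is an electronic energy in the gas phase; the energies at both levels rest on the geometries optimised at B3LYP-D3(BJ)/def2-SVP. The methyl member's barrier stands at 23.8 kcal/mol and the acetoxy member's at 22.5 kcal/mol at B3LYP/def2-SVP: the two lie 1.3 kcal/mol apart, and the acetoxy member has the lower barrier. The barriers at B3LYP-D3(BJ)/def2-SVP are 14.8 kcal/mol for the methyl member and 12.0 kcal/mol for the acetoxy member; the acetoxy member's is the lower by 2.8 kcal/mol. Going from B3LYP/def2-SVP to B3LYP-D3(BJ)/def2-SVP, the barrier of the methyl member moves by -9.0 kcal/mol, that of the acetoxy member by -10.5 kcal/mol; the acetoxy member's barrier less the methyl member's makes a gap of -1.3 kcal/mol before the change and of -2.8 kcal/mol after, a move of 1.5 kcal/mol. For the 215 pairs counted in this class, which 239 reactions make up, the median size of a barrier's move is 8.9 kcal/mol, that of a gap's move 0.4 kcal/mol; 1.2 kcal/mol or less is the move of eight gaps in ten; taken over the 133 pairs whose gap is called at B3LYP/def2-SVP: the same order at B3LYP-D3(BJ)/def2-SVP in 114, the other order in none, too close to call in 19; this pair is among those counted. Should a further pair of this class come up, what the gap is at B3LYP/def2-SVP serves as the estimate at B3LYP-D3(BJ)/def2-SVP, and eight of ten stay within 1.2 kcal/mol of that; the barriers themselves move at least twice as far: 8.9 kcal/mol in the median against 0.4 kcal/mol; these numbers leave aside how near either level comes to the truth. This pair's own move of the gap, 1.5 kcal/mol, lies beyond the 1.2 kcal/mol that covers eight cases of ten; and the order stands: the lower barrier is the acetoxy member's at B3LYP/def2-SVP and at B3LYP-D3(BJ)/def2-SVP.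

How often such an estimate holds was counted on some computed cases of the class; for further cases it may hold less often.

Outside that comparison, on the same geometries, the more reliable ωB97M-V/def2-TZVP gives barriers of 22.1 kcal/mol for the methyl member and 19.0 kcal/mol for the acetoxy member.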